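Which bonds have to be made and broken in `C[N+:6](C)([CH2:5][CH3:9])[CH-:4][c:7]1cccc(F)c1>>[CH2:9]=[CH2:5].C[N:6](C)[CH2:4][c:7]1cccc(F)c1`, and what is each molecule in it?

H9-C4 has to form, while H9-C9 and C5-N6 have to break. The step drawn here, read from left to right, is an alpha',beta elimination of a free ammonium ylide over five centres, the ylide carbon taking the beta hydrogen, giving an alkene and a tertiary amine.

Take the left side, where one molecule stands. The ylide `[CH3:9][CH2:5][N+:6](C)(C)[CH-:4][c:7]1cccc(F)c1` has a formal positive charge on N6 and a formal negative charge on the directly bonded C4, and it is neutral overall. N6 carries an ethyl group through C5, and the methyl carbon at the end of that group, C9, holds H9 as one of its three hydrogens. C4 carries one hydrogen of its own and an aromatic six-membered ring attached at C7, with a fluorine meta to C7. The chain that links the reacting atoms runs C4, N6, C5, C9, H9, and its two ends meet in the new bond.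

Now the right side, where two molecules stand. The alkene `[CH2:9]=[CH2:5]` is ethene, built from C9 and C5, each with two hydrogens. C9-C5 rises to a double bond. The tertiary amine `C[N:6](C)[CH2:4][c:7]1cccc(F)c1` has a neutral N6 with a lone pair drawn in place of the bond to C5. C4 has become a neutral methylene carbon, with the former H9 as its second hydrogen.

For both reaction energies the reactant side's energy is taken off the product side's: a difference between the separate, relaxed molecules of the two sides; in this class one molecule becomes two; the level is B3LYP-D3(BJ)/def2-SVP in the gas phase, for geometries and harmonic frequencies too; free energies are for ideal gases at 298.15 K, each species at 1 atm. This step has an electronic reaction energy of -25.3 kcal/mol; in free energy it stands at -39.9 kcal/mol: a correction of -14.6 kcal/mol. The entropy term alone comes to -12.0 kcal/mol: two molecules move and turn freely where one did, and what was vibration is now free motion; the remaining -2.6 kcal/mol of the correction comes from zero-point energy and thermal enthalpy. Over all 8,144 computed steps in which one molecule becomes two, whatever their class, none larger than 24 non-hydrogen atoms, around a median of -15.1 kcal/mol, four in five of the corrections lie from -17.1 kcal/mol to -13.3 kcal/mol; without a class to go by, the estimate is the electronic reaction energy less 15.1 kcal/mol, give or take 2.0 kcal/mol. That margin comes from the steps counted, most of which lose a small molecule, and does not hold for every class: many steps that split a molecule take off about 18 kcal/mol. In this one class 34 steps are counted: median correction -14.8 kcal/mol, four fifths of them between -15.4 kcal/mol and -14.6 kcal/mol; this step's own correction lies at the upper end of that range. On a further step of the class the estimate of the reaction energy in free energy is its electronic reaction energy less 14.8 kcal/mol, give or take 0.6 kcal/mol, as far as that range reaches from the median; such a margin covers the correction alone and says nothing of how accurate either reaction energy is. This step by the coarser rule: -40.4 kcal/mol, against -39.9 kcal/mol from the calculation, a gap of 0.5 kcal/mol, inside that rule's margin of 2.0 kcal/mol. By the class's median, -25.3 kcal/mol less 14.8 kcal/mol, the estimate for this step is -40.1 kcal/mol: a gap of 0.2 kcal/mol to the computed -39.9 kcal/mol, inside the class's margin of 0.6 kcal/mol; the nearer estimate is the class's.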